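Let us put the step on the board: `C[C:1]#[N+:7][C-:10](c1ccncc1)[CH:8]=[C:3](C)[CH3:4]>>C/[CH:1]=[N:7]/[C:10](c1ccncc1)=[CH:8]\[C:3](C)=[CH2:4]`. One bond forms, H4-C1, and one breaks, H4-C4. C4 is one of the two methyl carbons on C3, and C1 is the nitrile carbon, joined by a triple bond to N7 on the left. Walking along from C4, we pass C3, C8, C10 and N7 and reach C1: six atoms, both ends counted. The left side carries formal charges, plus on N7 and minus on C10, and C10 also bears the pyridine ring. The right side carries no formal charges. In the same step, C4-C3 rises to a double bond, C8-C10 rises to a double bond, and C3-C8 drops to a single bond. On the right, C1 and N7 are joined by a double bond.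

As drawn, from left to right, this step is a [1,6] shift of hydrogen from a methyl group, cis to the dipole on the far carbon of the vinyl group, to the nitrile carbon of a C-vinyl nitrile ylide, giving a 2-azatriene.

The saddle point and the minima on both sides are optimised at B3LYP-D3(BJ)/def2-SVP, and every other level we use is a single point on those geometries. So we have three questions for the board. How high is the saddle point above the reactant? What is the reaction energy? And how far do these numbers differ from level to level?

What follows is electronic energy at B3LYP-D3(BJ)/def2-SVP in the gas phase, with each barrier counted from the reactant at its lowest located minimum, wherever nothing else is named. Moving H4 from C4 to C1 takes, in the calculation, an 11.2 kcal/mol barrier at B3LYP-D3(BJ)/def2-SVP in the gas phase, in electronic energy, above the reactant at its lowest located minimum. For the step as a whole we find a -17.8 kcal/mol reaction energy at B3LYP-D3(BJ)/def2-SVP in the gas phase, in electronic energy, between the reactant and the product, each at its lowest located minimum.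

Now we hold the optimised structures and change the basis set, which brings us to B3LYP-D3(BJ)/def2-TZVP. The saddle point now comes out with a 12.6 kcal/mol barrier at B3LYP-D3(BJ)/def2-TZVP//B3LYP-D3(BJ)/def2-SVP in the gas phase, in electronic energy, above the reactant at its lowest located minimum. The two minima are then separated by a -18.7 kcal/mol reaction energy at B3LYP-D3(BJ)/def2-TZVP//B3LYP-D3(BJ)/def2-SVP in the gas phase, in electronic energy, between the reactant and the product, each at its lowest located minimum. Let us write the shift beside it: from B3LYP-D3(BJ)/def2-SVP to B3LYP-D3(BJ)/def2-TZVP//B3LYP-D3(BJ)/def2-SVP the barrier, counted from the reactant at its lowest located minimum, rises by 1.4 kcal/mol; both barriers are in electronic energy in the gas phase.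

Next we return to the first basis set and change the functional, which brings us to PBE0-D3(BJ)/def2-SVP. The calculation gives a 9.6 kcal/mol barrier at PBE0-D3(BJ)/def2-SVP//B3LYP-D3(BJ)/def2-SVP in the gas phase, in electronic energy, above the reactant at its lowest located minimum. For the two minima we write down a -17.5 kcal/mol reaction energy at PBE0-D3(BJ)/def2-SVP//B3LYP-D3(BJ)/def2-SVP in the gas phase, in electronic energy, between the reactant and the product, each at its lowest located minimum. The last entry on the board is the shift: from B3LYP-D3(BJ)/def2-SVP to PBE0-D3(BJ)/def2-SVP//B3LYP-D3(BJ)/def2-SVP the barrier, counted from the reactant at its lowest located minimum, falls by 1.6 kcal/mol; both barriers are in electronic energy in the gas phase.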